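`C[C:8]#[N+:3][C-:7](c1ccccc1)[CH:2]=[CH2:6]>>C[C:8]1=[N:3][C:7](c2ccccc2)=[CH:2][CH2:6]1`

`CO[C-:7]([CH:2]=[CH2:6])[N+:3]#[C:8]C>>CO[C:7]1=[CH:2][CH2:6][C:8](C)=[N:3]1`

Read from left to right, both reactions drawn here are of one class: each is a 1,5-electrocyclisation of a C-vinyl nitrile ylide.

The phenyl member and the methoxy member share the same open chain of five atoms: C8, which carries a methyl group, then N3, C7, C2 and the terminal methylene carbon C6. In both reactants, N3 bears the formal plus charge and C7 the formal minus charge, C8-N3 is drawn as a triple bond, and C2 and C6 make up the vinyl unit on C7. The two ends of the chain join as C8-C6 forms, the one new bond in each reaction, and no bond breaks in either drawing. C2-C6 drops to a single bond, C7-C2 rises to a double bond, and C8-N3 is drawn as a double bond in the product. The one group that is changed stands on C7, an atom of the new double bond and two bonds away from each end of the new C8-C6 bond. In the phenyl member it is a phenyl ring attached through a ring carbon; in the methoxy member it is a methoxy group attached through its oxygen. Each product is a neutral five-membered ring containing one nitrogen, with the methyl group on C8, the changed group on C7, and C6 as the ring methylene.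

Which barrier is the lower is said only for gaps over 1.0 kcal/mol; the barriers are given at B3LYP-D3(BJ)/def2-SVP, in the gas phase, all of them; each structure is optimised at B3LYP-D3(BJ)/def2-SVP, and the harmonic frequencies are computed on it at the same level; for either member a barrier is the height above the reactant at its lowest located minimum; to get the zero-point-corrected energy, the harmonic vibrations' zero-point energy is added to the electronic energy.

The phenyl member's barrier stands at 11.4 kcal/mol and the methoxy member's at 10.1 kcal/mol in electronic energy; the methoxy member's is the lower by 1.3 kcal/mol.

In the zero-point-corrected energy the barrier is 11.0 kcal/mol for the phenyl member and 9.8 kcal/mol for the methoxy member; between the two lies a gap of 1.2 kcal/mol, the methoxy member being the lower.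

The barriers move by -0.4 kcal/mol for the phenyl member and by -0.3 kcal/mol for the methoxy member between electronic energy and the zero-point-corrected energy; with its sign, as the methoxy member's barrier less the phenyl member's, the gap reads -1.3 kcal/mol and then -1.2 kcal/mol: a move of 0.1 kcal/mol.

For the 112 pairs counted in this class, which 98 reactions make up, a barrier's move has a median size of 0.4 kcal/mol, a gap's move one of 0.1 kcal/mol, and eight of ten gaps move by no more than 0.3 kcal/mol; among the 57 pairs with a called gap in electronic energy the order is the same in the zero-point-corrected energy for 54, the other way round for none and too close to call for 3; this pair is one of those counted.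

With a further pair of the class in view, take the gap in electronic energy as the estimate of the gap in the zero-point-corrected energy, usually to within 0.3 kcal/mol; a barrier by itself moves by 0.4 kcal/mol in the median, at least twice as far as a gap (0.1 kcal/mol); these numbers are on the change of the kind of energy alone, not on how true the harmonic treatment is.

With 0.1 kcal/mol, the move of this pair's gap lies within the allowance of 0.3 kcal/mol; the methoxy member has the lower barrier in electronic energy and in the zero-point-corrected energy alike: the order holds.

How often such an estimate holds was counted on some computed cases of the class; for further cases it may hold less often.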